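Could you walk me through which bonds are made and broken in `CCCC[c:2]1[n:4][n:8][n:6](C)[n:7]1>>CCCC[C:2]#[N+:7][N-:6]C.[N:4]#[N:8]`?

The step drawn here, read from left to right, is a loss of dinitrogen from a 2-substituted tetrazole to a nitrile imine.

Two bonds break, C2-N4 and N6-N8, and no two atoms that stand apart in the reactant become joined. The reactant is a five-membered ring of one carbon and four nitrogens, running from C2 through N4, N8, N6 and N7 and back to C2. C2 carries a straight butyl chain and N6 carries a methyl group, while N4, N8 and N7 carry no substituent. In a drawing of the ring with localised double bonds, C2-N7 and N4-N8 are the two double bonds, and each is a triple bond in the products. With the two cuts the ring opens into two fragments. One is dinitrogen, made up of N4 and N8. The other is an open chain that runs from the butyl group through C2 and N7 to N6 and its methyl group, with a formal positive charge on N7 and a formal negative charge on N6.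

Barriers are told in electronic energy, at B3LYP-D3(BJ)/def2-SVP; every barrier is taken from the reactant at its lowest located minimum; no structure was relaxed in a solvent model: each such model acts on the gas-phase geometries as they are. This step has a barrier of 44.0 kcal/mol in the gas phase and one of 47.0 kcal/mol in a conductor-like polarizable continuum model of acetonitrile: a change of +3.0 kcal/mol. In the class as counted, 274 steps, the barrier shifts by a median of +3.0 kcal/mol, in eight of ten steps by +1.0 kcal/mol to +3.6 kcal/mol; this step is one of the counted; it lies within that span. Where a further step of this class comes in, to get the barrier in the conductor-like model of acetonitrile, add 3.0 kcal/mol to the one in the gas phase, plus or minus 2.0 kcal/mol, the span's greatest distance from the median; the margin takes up the spread of the shift: how near a continuum model comes to a real solvent is another matter; more than half of the median shift is margin here (2.0 kcal/mol of 3.0 kcal/mol): the direction carries to a further step, the size much less so. Put to this step, the rule gives 44.0 kcal/mol plus 3.0 kcal/mol, or 47.0 kcal/mol: to the tenth the barrier computed in the conductor-like model of acetonitrile; the barrier in the gas phase, left as it is, lies 3.0 kcal/mol from the value computed in the conductor-like model of acetonitrile.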